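The bonds at stake are those of `CCO[C@H:8]1[CH2:1][C:7](OC)=[N:4]1>>CCO/[CH:8]=[N:4]/[C:7](OC)=[CH2:1]`. C1-C8 breaks, C1-C7 rises to a double bond, N4-C8 rises to a double bond and C7-N4 drops to a single bond. No new pair of atoms becomes bonded. The drawn reactant is a four-membered ring of C8, C1, C7 and N4, with an ethoxy group on C8 and a methoxy group on C7; the drawn product is an open chain that keeps both groups. The step drawn here, read from left to right, is a four-electron ring opening of a 1-azetine.

How high is the barrier of this step? From which starting point is it counted, what do other levels of theory make of the same structures, and what does a continuum medium do to the number?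

Energies are given in electronic energy at ωB97M-V/def2-TZVP//B3LYP-D3(BJ)/def2-SVP in the gas phase, unless something else is named, and a barrier is counted from the reactant at its lowest located minimum. The step then has a barrier in electronic energy above the reactant at its lowest located minimum at ωB97M-V/def2-TZVP//B3LYP-D3(BJ)/def2-SVP in the gas phase that comes to 27.8 kcal/mol.

The starting point comes next. The reactant at its lowest located minimum is one zero, and the path itself ends on a minimum at its reactant side, which offers a second. Read from there, the same saddle point carries a barrier in electronic energy above the minimum at the reactant end of the path at ωB97M-V/def2-TZVP//B3LYP-D3(BJ)/def2-SVP in the gas phase that comes to 25.2 kcal/mol. Both figures describe one saddle point, and each names its own zero.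

The level of theory is the next thing to vary. Keeping the structures of the saddle point and of the minima on both sides as B3LYP-D3(BJ)/def2-SVP gave them, the barrier in electronic energy above the reactant at its lowest located minimum in the gas phase is 23.3 kcal/mol at B3LYP-D3(BJ)/def2-SVP, 24.0 kcal/mol at B3LYP-D3(BJ)/6-31G(d), 27.8 kcal/mol at M06-2X/6-31G(d), 28.1 kcal/mol at ωB97X-D/def2-TZVP and 27.8 kcal/mol at ωB97M-V/def2-TZVP. Each entry can also be read as a shift from the level that supplied the geometries, and three such shifts are on hand. In one comparison, going from B3LYP-D3(BJ)/def2-SVP to B3LYP-D3(BJ)/6-31G(d)//B3LYP-D3(BJ)/def2-SVP, in electronic energy in the gas phase, moves the barrier, counted from the reactant at its lowest located minimum, by 0.7 kcal/mol, which counts as about the same. In a second, going from B3LYP-D3(BJ)/def2-SVP to M06-2X/6-31G(d)//B3LYP-D3(BJ)/def2-SVP, in electronic energy in the gas phase, raises the barrier, counted from the reactant at its lowest located minimum, by 4.5 kcal/mol. In a third, going from B3LYP-D3(BJ)/def2-SVP to ωB97X-D/def2-TZVP//B3LYP-D3(BJ)/def2-SVP, in electronic energy in the gas phase, raises the barrier, counted from the reactant at its lowest located minimum, by 4.8 kcal/mol.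

The medium comes last, with three continuum treatments to compare. With the first, going from the gas phase to a conductor-like polarizable continuum model of acetonitrile at B3LYP-D3(BJ)/def2-SVP, in electronic energy, moves the barrier, counted from the reactant at its lowest located minimum, by 0.9 kcal/mol, which counts as about the same. With the second, going from the gas phase to the SMD (solvation model based on density) continuum model of acetonitrile at B3LYP-D3(BJ)/def2-SVP, in electronic energy, raises the barrier, counted from the reactant at its lowest located minimum, by 1.5 kcal/mol. With the third, going from the gas phase to a conductor-like polarizable continuum model of toluene at B3LYP-D3(BJ)/def2-SVP, in electronic energy, moves the barrier, counted from the reactant at its lowest located minimum, by 0.5 kcal/mol, which counts as about the same.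

The step ends at the open chain `C=C(/N=C/OCC)OC`. The path shows a reaction energy of -9.1 kcal/mol in electronic energy between the minima at the two ends of the path at B3LYP-D3(BJ)/def2-SVP in the gas phase. It also shows a reaction energy of -4.1 kcal/mol in electronic energy between the minima at the two ends of the path at ωB97M-V/def2-TZVP//B3LYP-D3(BJ)/def2-SVP in the gas phase.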